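`COC(=O)[c:1]1[n:3][n:4][n:8](C[Si](C)(C)C)[n:7]1`

On the reactant side a methyl ester group sits on C1, joined through its carbonyl carbon, and a trimethylsilylmethyl group sits on N8, joined through its methylene carbon: `COC(=O)[c:1]1[n:3][n:4][n:8](C[Si](C)(C)C)[n:7]1>>COC(=O)[C:1]#[N+:7][N-:8]C[Si](C)(C)C.[N:3]#[N:4]`. As drawn, from left to right, this step is a loss of dinitrogen from a 2-substituted tetrazole to a nitrile imine. The left side is one molecule, `COC(=O)[c:1]1[n:3][n:4][n:8](C[Si](C)(C)C)[n:7]1`, a five-membered ring of one carbon and four nitrogens. Its ring atoms run C1, N3, N4, N8, N7 and back to C1. N3, N4 and N7 carry no substituent. The methylene carbon on N8 stands between that nitrogen and silicon, and the silicon carries three methyl groups. Two bonds break: C1-N3 and N8-N4. The right side has two molecules. N3 and N4 end up in `N#N`, a separate molecule with a triple bond between them. The other product is an open chain, `COC(=O)[C:1]#[N+:7][N-:8]C[Si](C)(C)C`. In it C1 has two neighbours, the ester carbon and N7, and C1-N7 is drawn as a triple bond. N7 carries a formal positive charge. N8 carries a formal negative charge and has two neighbours, N7 and the methylene carbon. No bond on the product side joins a pair of atoms that were apart in the ring. One set of geometries, optimised at B3LYP-D3(BJ)/def2-SVP, serves both levels; the energies are electronic, in the gas phase; by reaction energy is meant the difference between the separate, relaxed molecules of the two sides. From B3LYP/def2-SVP to B3LYP-D3(BJ)/def2-SVP this step's reaction energy goes from 20.1 kcal/mol to 23.4 kcal/mol: the reaction energy shifts by +3.3 kcal/mol. For this class (274 counted steps), shifts run from +2.9 kcal/mol to +4.3 kcal/mol in eight cases of ten, with a median of +3.6 kcal/mol; this step is among those counted and lies inside that span. Given a further step of the class, the reaction energy at B3LYP-D3(BJ)/def2-SVP is estimated as the one at B3LYP/def2-SVP plus 3.6 kcal/mol, give or take 0.7 kcal/mol (how far the span above reaches from its median); it is the shift's spread that the margin measures: how near either level comes to the true value is another matter. For this step the rule yields 20.1 kcal/mol plus 3.6 kcal/mol, that is 23.7 kcal/mol, against 23.4 kcal/mol at B3LYP-D3(BJ)/def2-SVP, 0.3 kcal/mol away, inside the margin.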